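Question: for the rearrangement `CO[C:1]([O:4][C@H:8](C1CCC1)[CH:6]=[CH2:5])=[CH2:9]>>CO[C:1](=[O:4])[CH2:9][CH2:5]/[CH:6]=[CH:8]/C1CCC1`, taken through its boat-shaped transition state, how high is the barrier, how long are the two changing bonds at the saddle point, and where on the path does that saddle point lie?

The forecaster could see the two drawn structures, the list of bonds that change, the boat shape that was asked about, and the level and medium of the calculation. It could see no energy, no length and no bond order. The structures themselves say a good deal. In the reactant `[CH2:5]=[CH:6][C@H:8]([O:4][C:1](=[CH2:9])OC)C1CCC1`, O4 joins C1 to C8. C1 carries a methoxy group and a double bond to the methylene end C9. C8 carries a cyclobutyl ring and the vinyl group made of C6 and C5. In the product `CO[C:1](=[O:4])[CH2:9][CH2:5]/[CH:6]=[CH:8]/C1CCC1`, C9-C5 is a new bond and O4-C8 is lost. C1-O4 rises to a double bond and becomes the carbonyl of a methyl ester, and C8-C6 rises to a double bond next to the cyclobutyl ring. C9-C1 drops to a single bond, and C6-C5 drops to a single bond as well. The six reacting atoms C1, O4, C8, C6, C5 and C9 close a ring at the transition state.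

From this the forecaster reasoned that the step is a pericyclic shift passing through that ring in one go. It expected the methoxy group on C1 to bring the barrier down against an allyl vinyl ether lacking such a group, on the mistaken ground that it should stabilise the positive character that would develop as the carbon-oxygen bond loosens; in such a shift that character builds on the allyl fragment, not on the enolate-like fragment that bears the methoxy group. The forecaster thought that the boat should cost more than a chair arrangement, and its guessed barrier was set accordingly. The cyclobutyl group on C8 was expected to ease the breaking at that carbon, so the forecaster pictured a saddle point at which the breaking bond would already be stretched and the forming bond would still be long. Weighing this, the forecaster judged that the transition state would be central.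

Now the calculation, beginning with geometry. The breaking bond starts as O4-C8 measuring 1.43 Å at the reactant end of the path, and the optimised saddle point has O4-C8 measuring 1.90 Å at the transition state. For this bond, the forecast of 1.92 Å for O4-C8 is 0.02 Å longer than the calculated value and counts as a hit. The forming bond appears at the same saddle point as C9-C5 measuring 2.63 Å, and it ends as C9-C5 measuring 1.54 Å at the product end of the path. The blind forecast of 2.20 Å for C9-C5 at the transition state is 0.43 Å shorter than the calculated value.

How far the bonds have come is a matter of bond orders, and a convention is needed: bond orders are Wiberg bond orders in the IAO basis and charges are IAO charges, at B3LYP-D3(BJ)/def2-SVP. The saddle point shows a bond order of 0.44 for O4-C8 at the transition state and a bond order of 0.21 for C9-C5. Expressed as progress, O4-C8 has made 51% of its change in bond order, while C9-C5 has made 21% of its change in bond order. The four bonds that only change their order can be read alongside: the computed structure has a bond order of 1.31 for C1-O4 and a bond order of 1.28 for C8-C6, together with a bond order of 1.51 for C9-C1 and a bond order of 1.65 for C6-C5. As to sequence, along the path O4-C8 changes before C9-C5, and along the path the bonds change in one stage. The same analysis assigns a synchronicity of 0.58 at the transition state. On average the two forming and breaking bonds stand at 36% of their change in bond order at the transition state. On the place of the saddle point along the path, the blind forecast that the transition state would be central does not hold: the transition state is early.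

The energies remain, and they too need a convention: barriers are counted from the reactant at its lowest located minimum; unless something else is named they are given in electronic energy, in the gas phase, at M06-2X/def2-TZVP//B3LYP-D3(BJ)/def2-SVP. The overall change is a -33.0 kcal/mol reaction energy in electronic energy between the separate, relaxed molecules of the two sides at M06-2X/def2-TZVP//B3LYP-D3(BJ)/def2-SVP in the gas phase. A continuum medium was also tried: going from the gas phase to a conductor-like polarizable continuum model of acetonitrile at B3LYP-D3(BJ)/def2-SVP, in electronic energy, lowers the barrier, counted from the reactant at its lowest located minimum, by 1.3 kcal/mol. The choice of functional can be followed on fixed geometries: keeping the structures of the saddle point and of the minima on both sides as B3LYP-D3(BJ)/def2-SVP gave them, the barrier in electronic energy above the reactant at its lowest located minimum in the gas phase is 20.8 kcal/mol at B3LYP-D3(BJ)/def2-SVP, 20.5 kcal/mol at B3LYP/6-31G(d), 18.9 kcal/mol at B3LYP-D3(BJ)/6-31G(d), 24.2 kcal/mol at PBE0-D3(BJ)/def2-SVP and 27.4 kcal/mol at M06-2X/def2-TZVP. Concerning the height of the climb, the blind forecast of 26.5 kcal/mol for the barrier in electronic energy above the reactant at its lowest located minimum at M06-2X/def2-TZVP//B3LYP-D3(BJ)/def2-SVP in the gas phase lies 0.9 kcal/mol under the calculated value and counts as a hit.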